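Start with what the drawing gives you, the groups on and next to the reacting atoms: `[H]/[N:6]=[CH:8]/NC.C[NH:1][CH:3]=O>>CN[CH:8]([NH:6][NH:1]C)[CH:3]=O`. In the first molecule C8 carries a hydrogen and a methylamino group, and N6, joined to C8 by the double bond, carries a hydrogen. In the second, N1 carries a methyl group and a hydrogen, and C3 carries a hydrogen and the carbonyl oxygen. What changes in this step is this: a carbon-carbon bond forms, a nitrogen-nitrogen bond forms, a carbon-nitrogen bond breaks and a carbon-nitrogen double bond becomes a single bond; the class of this step holds steps that start from two molecules, taken from a public data set and computed anew, that share one pattern of such changes with it. In the steps of one class the same bonds change and the same ones share an atom; the members have at most 10 non-hydrogen atoms.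

What are these two molecules? The first is an amidine, and the second is an amide whose N1-C3 bond links a methylamino nitrogen to a formyl carbon. What happens to that amide bond? N1-C3 breaks. Where do its two ends go? They go to the two ends of the amidine's double bond: C3-C8 forms, N1-N6 forms, and C8-N6 drops to a single bond. At the saddle point the reacting atoms form a ring of four atoms: N1, C3, C8 and N6. What is new in the product, `C[NH:1][NH:6][CH:8]([CH:3]=O)NC`? C8 now bears the formyl group and N6 now bears N1, which gives the molecule a nitrogen-nitrogen bond.

Barriers from the separated molecules, in electronic energy, in the gas phase, on geometries optimised at B3LYP-D3(BJ)/def2-SVP. 97.3 kcal/mol at B3LYP/def2-SVP, 91.6 kcal/mol at B3LYP-D3(BJ)/def2-SVP: this step's barrier moves by -5.7 kcal/mol between the two. That move has a median of -6.6 kcal/mol in its class (44 steps computed alike) and runs from -7.7 kcal/mol to -5.5 kcal/mol in eight of ten: this step lies inside that span. What to allow for on a next step of this class computed alike: 1.1 kcal/mol around the barrier at B3LYP/def2-SVP with the class's median added, as in eight of ten or more of these steps. This step itself: 97.3 kcal/mol at B3LYP/def2-SVP against 91.6 kcal/mol at B3LYP-D3(BJ)/def2-SVP, 5.7 kcal/mol apart; with the median added 90.7 kcal/mol, 0.9 kcal/mol apart: within the allowance. This step is one of the 44 steps counted.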